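Which bonds have to be made and which broken when these two molecules combine, as drawn in `C[N:5]=[N+:9]=[N-:7].COC(=O)[C:8](CO)=[CH2:6]>>COC(=O)[C@@:8]1(CO)[N:5](C)[N:9]=[N:7][CH2:6]1`?

The step drawn here, read from left to right, is a 1,3-dipolar cycloaddition of an azide to an alkene.

Let us take it patiently, beginning with the bonds. N5-C8 forms and N7-C6 forms. Nothing on the drawing breaks outright: C8-C6 drops to a single bond, and N5-N9 drops to a single bond.

Now the molecules that carry those bonds. On the left, one partner is methyl azide, a chain of three nitrogens. Its N5 bears the methyl group and is double-bonded to the central N9, which has a formal positive charge, while the terminal N7 has a formal negative charge. The other partner is an alkene with a methylene end, C6, and a fully substituted end, C8, which bears a methyl ester group and a hydroxymethyl group.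

On the right stands one neutral molecule with no formal charges, built on a five-membered ring of three nitrogens and two carbons. In it, N5 still bears its methyl group and C6 is a methylene group. C8 keeps its ester and hydroxymethyl groups and is a stereocentre, drawn as a single configuration.

By reaction energy is meant the difference between the separate, relaxed molecules of the two sides; only the level of the energy changes: the geometries are those of B3LYP-D3(BJ)/def2-SVP; electronic energies in the gas phase are used throughout.

For this step the calculation gives a reaction energy of -28.8 kcal/mol at B3LYP-D3(BJ)/def2-SVP and of -20.1 kcal/mol at B3LYP-D3(BJ)/def2-TZVP; that is a shift of +8.7 kcal/mol.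

Among the 636 steps counted for this class, shifts run from +6.1 kcal/mol to +8.1 kcal/mol in eight cases of ten, with a median of +6.8 kcal/mol; among those counted, this step lies over that span.

As to a further step of the class, the reaction energy at B3LYP-D3(BJ)/def2-TZVP is estimated as the one at B3LYP-D3(BJ)/def2-SVP plus 6.8 kcal/mol, usually to within 1.3 kcal/mol, that span's farthest reach from its median; what the margin covers is the shift's spread among the counted steps, not the error of either level.

This step by the rule: -28.8 kcal/mol plus 6.8 kcal/mol comes to -22.0 kcal/mol; at B3LYP-D3(BJ)/def2-TZVP the calculation gives -20.1 kcal/mol, a gap of 1.9 kcal/mol, outside the margin.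

How often such an estimate holds was counted on some computed cases of the class; for further cases it may hold less often.

On the same geometries the more reliable ωB97M-V/def2-TZVP gives this step a reaction energy of -30.4 kcal/mol.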